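Which bonds have to be made and broken in `C[N+:1](C)([O-:5])[CH2:3]/[CH:4]=[CH:7]/c1cc(F)cc(F)c1>>C[N:1](C)[O:5][C@H:7](c1cc(F)cc(F)c1)[CH:4]=[CH2:3]`? C7-O5 forms and C3-N1 breaks. Between them, C4-C3 rises to a double bond and C7-C4 drops to a single bond. As drawn, from left to right, this step is a [2,3]-Meisenheimer rearrangement of an allylic amine oxide. In the reactant N1 carries a formal positive charge and O5 a formal negative one. In the product both are neutral, N1 keeps its two methyl groups and its bond to O5, and O5 is bonded to C7, the carbon bearing the difluorophenyl ring.

What has to be known before anyone quotes a barrier for this change? How high is the saddle point, in which kind of energy, and counted from where? Does the figure stay put when the kind of energy changes?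

One convention has to stand before any figure: what follows is electronic energy at ωB97M-V/def2-TZVP on geometries from B3LYP-D3(BJ)/def2-SVP in the gas phase wherever nothing else is named, with each barrier counted from the reactant at its lowest located minimum. On that convention the step faces a barrier of 20.1 kcal/mol in electronic energy above the reactant at its lowest located minimum at ωB97M-V/def2-TZVP//B3LYP-D3(BJ)/def2-SVP in the gas phase.

Is a bare electronic energy the quantity to quote? The vibrations come next. With the vibrational ground state counted, the step carries a barrier of 18.5 kcal/mol in electronic energy with zero-point energy above the reactant at its lowest located minimum at ωB97M-V/def2-TZVP//B3LYP-D3(BJ)/def2-SVP in the gas phase. What of the enthalpy? Here the step carries a barrier of 18.4 kcal/mol in enthalpy above the reactant at its lowest located minimum at ωB97M-V/def2-TZVP//B3LYP-D3(BJ)/def2-SVP in the gas phase. And the free energy? The step now has a barrier of 18.7 kcal/mol in free energy (harmonic, 1 atm) above the reactant at its lowest located minimum at ωB97M-V/def2-TZVP//B3LYP-D3(BJ)/def2-SVP in the gas phase. How large is that correction on its own? Going from electronic energy to free energy (harmonic, 1 atm) at B3LYP-D3(BJ)/def2-SVP in the gas phase lowers the barrier, counted from the reactant at its lowest located minimum, by 1.5 kcal/mol. Does the treatment of the low modes matter? The step then has a barrier of 18.6 kcal/mol in free energy (low modes after Grimme, 1 atm) above the reactant at its lowest located minimum at ωB97M-V/def2-TZVP//B3LYP-D3(BJ)/def2-SVP in the gas phase.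

A standard state is the agreed reference concentration at which a dissolved species is assigned its free energy. Moving both free energies to that reference brings two further entries. The harmonic treatment shows a barrier of 18.7 kcal/mol in free energy (harmonic, 1 M) above the reactant at its lowest located minimum at ωB97M-V/def2-TZVP//B3LYP-D3(BJ)/def2-SVP in the gas phase. The other treatment shows a barrier of 18.6 kcal/mol in free energy (low modes after Grimme, 1 M) above the reactant at its lowest located minimum at ωB97M-V/def2-TZVP//B3LYP-D3(BJ)/def2-SVP in the gas phase.

From where is the count taken? One molecule reacts, and the count begins at a minimum of that molecule. Which minimum? A second zero stands beside the first, and from it the step has a barrier of 20.2 kcal/mol in electronic energy above the minimum at the reactant end of the path at ωB97M-V/def2-TZVP//B3LYP-D3(BJ)/def2-SVP in the gas phase.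

Where does the step lead? The path closes with a reaction energy of -11.5 kcal/mol in electronic energy between the minima at the two ends of the path at ωB97M-V/def2-TZVP//B3LYP-D3(BJ)/def2-SVP in the gas phase. The same path shows a reaction energy of -12.7 kcal/mol in electronic energy between the minima at the two ends of the path at B3LYP-D3(BJ)/def2-SVP in the gas phase.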